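The two ring compounds differ in one group. The formyl member is `O=C[C@@H:6]1[CH2:1][C:7](C(F)(F)F)=[N:2]1`: a four-membered ring of C6, C1, C7 and N2, with a double bond between C7 and N2, a trifluoromethyl group on C7 and a formyl group on C6. The methoxy member, `CO[C@@H:6]1[CH2:1][C:7](C(F)(F)F)=[N:2]1`, has the identical ring and the identical trifluoromethyl group on C7, and it carries a methoxy group in the place of the formyl group on C6. C1 is a methylene carbon in both. The formyl member reacts as drawn in `O=C[C@@H:6]1[CH2:1][C:7](C(F)(F)F)=[N:2]1>>O=C/[CH:6]=[N:2]\[C:7](C(F)(F)F)=[CH2:1]`, and the methoxy member opens in the same way to `[CH2:1]=[C:7](/[N:2]=[CH:6]\OC)C(F)(F)F`. C1-C6 breaks, and the ring becomes an open chain in which C6, N2, C7 and C1 stand in a row. C1-C7 rises to a double bond, N2-C6 rises to a double bond, and C7-N2 drops to a single bond. The varied group therefore stands on a reacting atom: C6 is one end of the breaking bond C1-C6 and one end of N2-C6.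

What does the exchange of this one group do to the barrier? How long is C1-C6 at each transition state? What charge sits on C6, and what on C1, the other end of the breaking bond? Where does each ring opening end?

As for the energies, energies are given in electronic energy at ωB97M-V/def2-TZVP//B3LYP-D3(BJ)/def2-SVP in the gas phase, unless something else is named, and a barrier is counted from the reactant at its lowest located minimum. In the calculation, from the methoxy member to the formyl member the barrier in electronic energy above the reactant at its lowest located minimum at ωB97M-V/def2-TZVP//B3LYP-D3(BJ)/def2-SVP in the gas phase goes down by 7.3 kcal/mol, from 38.4 kcal/mol to 31.1 kcal/mol.

Each member has its own saddle point, and the two can be laid side by side. Along the path, the transition state is central in both members. The formyl member's transition state has the s-trans shape. The breaking bond comes up for inspection now, with the varied group on one of its ends. For this bond, C1-C6 at the transition state of the formyl member, 2.11 Å, is shorter than that bond at the transition state of the methoxy member, 2.15 Å.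

Charges come next, and by bond order is meant the Wiberg bond order in the IAO basis, by charge the IAO charge, at B3LYP-D3(BJ)/def2-SVP. C6 bears the varied group. On that atom, the charge on C6 at the transition state of the methoxy member, 0.26 e, is more positive than that at the transition state of the formyl member, 0.02 e. At the other end of the breaking bond, the charge on C1 at the transition state of the methoxy member, -0.43 e, is more negative than that at the transition state of the formyl member, -0.29 e.

Both paths end at the open chain. For that end of the step, the reaction energy in electronic energy between the separate, relaxed molecules of the two sides at ωB97M-V/def2-TZVP//B3LYP-D3(BJ)/def2-SVP in the gas phase for the methoxy member, -8.5 kcal/mol, is lower than that for the formyl member, -1.0 kcal/mol. Taken from the geometry optimisation itself, the barrier in electronic energy above the reactant at its lowest located minimum at B3LYP-D3(BJ)/def2-SVP in the gas phase for the formyl member, 27.1 kcal/mol, is lower than that for the methoxy member, 33.8 kcal/mol.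

And the charge on C1 at the transition state, how does it go with the barrier?

In this pair the lower barrier in electronic energy above the reactant at its lowest located minimum at ωB97M-V/def2-TZVP//B3LYP-D3(BJ)/def2-SVP in the gas phase goes with the less negative charge on C1 at the transition state.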